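Let us start with what is drawn. The dipole is `C/[N+:5]([CH2-:7])=[CH:6]/C#N`: N5 carries a methyl group, C7 is a bare methylene end, and C6 bears the cyano group. The alkyne in one member is `FC(F)(F)[C:3]#[CH:9]`, in the other `C[C:3]#[CH:9]`. The single change is the group on C3, trifluoromethyl in place of methyl. C3 is itself a reacting atom. C7-C3 forms there, and C6-C9 forms at the unsubstituted alkyne carbon. The product of the trifluoromethyl member, `CN1CC(C(F)(F)F)=C[C@H]1C#N`, is a five-membered ring.

What would one say from the structures alone? The forecaster reasoned that the ylide would act as the nucleophilic partner, using its highest occupied orbital against the empty orbital of the alkyne. It reasoned that a methyl group would raise that empty orbital. It expected the trifluoromethyl group to pull the same orbital down by induction, which should shrink the frontier gap. The forecaster therefore expected the trifluoromethyl member to have the lower barrier by several units.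

Before we write any energy on the board, the convention: unless something else is named, an energy here is an electronic energy at ωB97M-V/def2-TZVP on geometries from B3LYP-D3(BJ)/def2-SVP in the gas phase, and a barrier is counted from the separated molecules. On which member comes out where, the blind forecast that the trifluoromethyl member would have the lower barrier holds: the barrier in electronic energy above the separated molecules at ωB97M-V/def2-TZVP//B3LYP-D3(BJ)/def2-SVP in the gas phase for the methyl member, 5.7 kcal/mol, is higher than that for the trifluoromethyl member, -2.1 kcal/mol. Now the size of the gap. The blind forecast of 4.0 kcal/mol for the gap by which the trifluoromethyl member would lie below the other, both barriers taken in electronic energy above the separated molecules at ωB97M-V/def2-TZVP//B3LYP-D3(BJ)/def2-SVP in the gas phase, came out 3.8 kcal/mol too small. Stated from one member to the other, the barrier in electronic energy above the separated molecules at ωB97M-V/def2-TZVP//B3LYP-D3(BJ)/def2-SVP in the gas phase of the trifluoromethyl member lies 7.8 kcal/mol below that of the methyl member.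

Next we look at the two transition states, and for that we need one more convention: bond orders are Wiberg bond orders in the IAO basis, at B3LYP-D3(BJ)/def2-SVP. The changed group stands on C3. The bond to ask about is C7-C3. In the calculation, the share of its change in bond order that C7-C3 has made at the transition state of the trifluoromethyl member, 20%, is smaller than that at the transition state of the methyl member, 26%. Then we ask how this bond stands against its partner within each member. At the transition state of the trifluoromethyl member, C7-C3 and C6-C9 are about equally far along. Likewise, at the transition state of the methyl member, C7-C3 and C6-C9 are about equally far along. How evenly do all the bonds change? The optimised saddle points show a synchronicity of 0.96 at the transition state of the trifluoromethyl member and a synchronicity of 0.91 at the transition state of the methyl member. For the remaining measures, the two members are about the same in the mean share of their change in bond order that the two forming bonds have made and the share of its change in bond order that C6-C9 has made, all at the transition state. As for the position along the path, the transition state is early in both members.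

Where does the step end? For the ring products, the reaction energy in electronic energy between the separate, relaxed molecules of the two sides at ωB97M-V/def2-TZVP//B3LYP-D3(BJ)/def2-SVP in the gas phase for the methyl member, -75.9 kcal/mol, is higher than that for the trifluoromethyl member, -82.5 kcal/mol.

One more line for the board, the barriers at the level of the geometries themselves: the barrier in electronic energy above the separated molecules at B3LYP-D3(BJ)/def2-SVP in the gas phase for the methyl member, 3.4 kcal/mol, is higher than that for the trifluoromethyl member, -4.6 kcal/mol.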